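`Clc1ccc([C:6](COc2ccccc2Br)=[O:5])c(Cl)c1.[IrH+:7]<-1<-2<-3<-45(<-[NH2:3]CC[N:1]5S(=O)(=O)c5ccc(cc5)C)<-[cH-]5[cH]4[cH]3[cH]1[cH]52`

Around the metal Ir7 lie a ring of carbons, the nitrogens N1 and N3, and the hydrogen H7, with H3 on N3; beside this complex stands a dichlorophenyl ketone carrying a bromophenoxy group, its carbonyl made of C6 and O5: `Clc1ccc([C:6](COc2ccccc2Br)=[O:5])c(Cl)c1.[IrH+:7]<-1<-2<-3<-45(<-[NH2:3]CC[N:1]5S(=O)(=O)c5ccc(cc5)C)<-[cH-]5[cH]4[cH]3[cH]1[cH]52>>Clc1ccc([C@H:6](COc2ccccc2Br)[OH:5])c(Cl)c1.[Ir+:7]<-1<-2<-3<-45([N:1](CC[NH:3]5)S(c5ccc(C)cc5)(=O)=O)<-[cH]5[cH]1[cH]4[cH]3[cH-]52`. Behind both energies and geometries stands OrbMol v2 (a neural network potential). At the start Ir7 carries cyclopentadienyl and a tosylated ethylenediamine, and the whole is neutral, as the charges drawn on the metal and on its ring cancel. A bridge of two carbons joins N1 to N3, and with Ir7 these atoms close a five-membered ring. The sulfonyl group sits on N1, while N3 keeps its hydrogen H3. From C6 a methylene carbon leads to an ether oxygen and on to the bromine-bearing benzene ring. The end drawing holds a secondary alcohol with a set configuration at C6. What happens here is the reduction of a carbonyl group by an iridium hydride and the amine bound beside it. By the drawing, C6-H7 and O5-H3 form while Ir7-H7 and N3-H3 break.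

The drawing leaves several matters open. Do the partners stay apart at either end of the step? At the start and at the end the two drawn molecules lie together as a single complex. How do the aromatic ring on C6 and the ring ligand of Ir7 stand to each other? In the arrangement computed, the aromatic ring on C6 points away from the ring ligand of Ir7. How far have the hydrogens travelled at the transition state? At the transition state the hydride lies nearer to carbon than to the metal but still bridges both, and the proton is on the move. What are the lengths for H7? In the first minimum Ir7-H7 is 1.59 Å, at the transition state 1.95 Å, and C6-H7 is 1.20 Å at the transition state and 1.10 Å in the second minimum. Along what line does H7 cross between its two partners? The angle Ir7-H7-C6 measures 155° at the transition state. What are the lengths for H3? N3-H3 is 1.02 Å in the first minimum and 1.12 Å in the transition structure, and O5-H3 is 0.98 Å in the second minimum. The saddle-point length of O5-H3 is left out, as the method fixes it less well. What becomes of the carbonyl bond along the way? In the first minimum O5-C6 is 1.21 Å, at the saddle point 1.32 Å, in the second minimum 1.41 Å. And what of the nitrogens on the metal? At the transition state Ir7-N3 stands at 2.10 Å; it is 2.14 Å in the first minimum and 1.95 Å in the second minimum. Ir7-N1 moves from 2.12 Å in the first minimum to 2.04 Å at the saddle and to 2.00 Å in the second minimum.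

What does the step cost in energy? OrbMol v2 imitates ωB97M-V/def2-TZVPD, and a small network trained at this level on similar steps corrected its electronic energies. The electronic energies include no zero-point energy, and a hydrogen moves in this step. Gas-phase electronic energy is meant, measured from the starting minimum. The step has a 15.5 kcal/mol barrier. Only one starting conformer and arrangement of the partners was followed. The end lies at 0.0 kcal/mol against the start, which counts as level.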